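`C[C:8](CC#N)=[CH2:10].Fc1c(F)c(F)c([C:1](=[O:6])[O:3][OH:9])c(F)c1F>>C[C@@:8]1(CC#N)[CH2:10][O:9]1.Fc1c(F)c(F)c([C:1]([OH:6])=[O:3])c(F)c1F`

`C[C:8](CC#N)=[CH2:10].Clc1ccc([C:1](=[O:6])[O:3][OH:9])cc1>>C[C@@:8]1(CC#N)[CH2:10][O:9]1.Clc1ccc([C:1]([OH:6])=[O:3])cc1`

As drawn, from left to right, either reaction is an epoxidation of an alkene by a peracid (the Prilezhaev reaction).

The single change between the two structures is the aromatic ring on C1: it carries five fluorine atoms in the pentafluorophenyl member, and one chlorine atom opposite the point of attachment, with four hydrogens, in the 4-chlorophenyl member. The alkene is the same molecule in both reactions: a terminal alkene whose methylene end is C10 and whose other carbon, C8, bears a methyl group and a cyanomethyl group. The other reactant in each case is a peracid, in which C1 carries the doubly bonded O6 and the singly bonded O3, and O3 is joined to O9, which holds H9. In both reactions three bonds form, C10-O9, C8-O9 and H9-O6, and two break, O9-H9 and O9-O3. O9 passes from the peracid to the alkene. C10-C8 drops to a single bond, O3-C1 rises to a double bond, and C1-O6 drops to a single bond. The changed group sits directly on C1, which keeps its three neighbours while its two bonds to oxygen change order. No bond of the ring changes as drawn. One product of each reaction is the same epoxide, a three-membered ring of two carbons and one oxygen, with the methyl and cyanomethyl groups on one ring carbon. The other is the member's carboxylic acid, with the former H9 now on O6.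

The numbers compared are electronic energies at B3LYP-D3(BJ)/def2-SVP; a gap is called only where it is larger than 1.0 kcal/mol; one set of geometries, from the gas phase, serves both media; a barrier means, for both members, the height above the separated molecules.

The barriers in the gas phase are 9.7 kcal/mol for the pentafluorophenyl member and 11.4 kcal/mol for the 4-chlorophenyl member: the two lie 1.7 kcal/mol apart, and the pentafluorophenyl member has the lower barrier.

In a conductor-like polarizable continuum model of toluene, the pentafluorophenyl member has a barrier of 8.9 kcal/mol and the 4-chlorophenyl member one of 10.7 kcal/mol: the pentafluorophenyl member has the lower one, by 1.8 kcal/mol.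

With the change of medium the pentafluorophenyl member's barrier moves by -0.8 kcal/mol and the 4-chlorophenyl member's by -0.7 kcal/mol; the gap between the two, counted as the 4-chlorophenyl member's barrier less the pentafluorophenyl member's, changes from +1.7 kcal/mol to +1.8 kcal/mol, by 0.1 kcal/mol.

With 549 pairs of 402 reactions of this class counted, 0.8 kcal/mol is the median size of a barrier's move and 0.3 kcal/mol that of a gap's; eight of ten gaps move by 0.7 kcal/mol or less; counted over the 388 pairs whose gap is called in the gas phase: the same order in the conductor-like model of toluene in 357, the other order in none, too close to call in 31; this pair is among those counted.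

Turning to a further pair of the class, the gap in the conductor-like model of toluene is estimated as the gap in the gas phase, plus or minus 0.7 kcal/mol in eight cases of ten; against a gap's 0.3 kcal/mol, a barrier's own median move is 0.8 kcal/mol: twice as much or more; these numbers leave aside how near the continuum model comes to the truth.

Here the gap moves by 0.1 kcal/mol and so lies within the 0.7 kcal/mol that eight of ten keep; the pentafluorophenyl member has the lower barrier in the gas phase and in the conductor-like model of toluene alike: the order holds.

How often such an estimate holds was counted on some computed cases of the class; for further cases it may hold less often.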